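`CC(=O)c1cccc([C:5]#[N+:8][S-:4])c1.Br[C:2]#[CH:1]`

Start with what sits on the reacting atoms. C5 carries a benzene ring, and that ring bears an acetyl group meta to C5; its other positions carry only hydrogen. C5 is triple-bonded to N8, which has a formal positive charge. N8 is bonded to S4, which has a formal negative charge and no other substituent. This molecule is `CC(=O)c1cccc([C:5]#[N+:8][S-:4])c1`. Its partner is bromoacetylene, `Br[C:2]#[CH:1]`. There, C2 carries the bromine, C1 carries the hydrogen, and a triple bond joins the two carbons. Each of these carbons has just that one substituent.

The whole change is `CC(=O)c1cccc([C:5]#[N+:8][S-:4])c1.Br[C:2]#[CH:1]>>CC(=O)c1cccc(-[c:5]2[n:8][s:4][c:2](Br)[cH:1]2)c1`. Two new bonds form in this step. C5-C1 forms between the carbon that holds the aryl ring and the carbon that holds the hydrogen. S4-C2 forms between the sulfur and the carbon that holds the bromine. Nothing breaks outright. C5-N8 and C1-C2, triple bonds in the reactants, remain as bonds of the new ring.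

The product is an isothiazole, `CC(=O)c1cccc(-[c:5]2[n:8][s:4][c:2](Br)[cH:1]2)c1`. Its five-atom ring holds one sulfur, one nitrogen and three carbons. The sulfur and the nitrogen stay bonded to each other, now as neighbours in that ring. The aryl group stays on C5, which is a ring carbon next to N8. The bromine stays on C2, which is a ring carbon next to S4. The hydrogen stays on C1, which stands between C5 and C2. The acetyl group remains unchanged as drawn, still meta to the point where the benzene ring joins the new ring.

As drawn, this reaction is a 1,3-dipolar cycloaddition of a nitrile sulfide to an alkyne; a card of that class is counted over 41 such reactions that we have computed ourselves, each with a path that joins its two ends; all of them are computed here along the path that bonds the substituted carbon of the alkyne to the sulfur end of the dipole, and pair a nitrile sulfide with a terminal alkyne; the card was counted without this reaction, of which the same holds. Energies are electronic energies at ωB97M-V/def2-TZVP//B3LYP-D3(BJ)/def2-SVP in the gas phase; a barrier counts from the separated molecules. The card's barriers have a median of 8.4 kcal/mol, which is the card's estimate for this reaction; eight of ten lie between 5.6 kcal/mol and 11.5 kcal/mol. How far such an estimate carries, the members show: left out in turn and given the median of the others, they are missed by 1.9 kcal/mol on the mean; for 44% of them the estimate lies within two kcal/mol. Calculated, this reaction's barrier is 12.0 kcal/mol. That lies over the upper end of the span of the card's middle eight tenths. The estimate came out 3.6 kcal/mol too low, a miss larger than the card's mean error of 1.9 kcal/mol. At the saddle point, for C5-C1 eight of ten of the card's reactions have 2.16 Å to 2.36 Å; their median, the estimate, is 2.24 Å, and the calculation gives 2.33 Å, 0.09 Å from it; for S4-C2 eight of ten of the card's reactions have 2.71 Å to 3.32 Å; their median, the estimate, is 2.85 Å, and the calculation gives 2.78 Å, 0.07 Å from it. Of the two forming bonds, estimate and calculation have the same one as the longer: S4-C2. The saddle point is early, judged by how far the bond changes have come.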